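When this four-membered ring opens, how do the paths to the E-imine and the Z-imine compare?

Start with what the two paths share, and read it off the drawing. Both begin from the same molecule, `CC[C@@H:1]1[CH2:4][C:3](c2ccccc2)=[N:8]1`. Its ring has four atoms, three carbons and one nitrogen. C1 carries the ethyl group and one hydrogen, C4 is a methylene, C3 carries the phenyl group and is double-bonded to N8, and N8 is joined by a single bond to C1.

Now write the change out in full: `CC[C@@H:1]1[CH2:4][C:3](c2ccccc2)=[N:8]1>>CC/[CH:1]=[N:8]/[C:3](c1ccccc1)=[CH2:4]`. C4-C1 is the one bond that breaks, and no pair of atoms becomes newly bonded. Along the rest of the ring the bonds shift: C4-C3 rises to a double bond, N8-C1 rises to a double bond, and C3-N8 drops to a single bond. The four ring atoms end as an open chain running C4, C3, N8, C1, with a methylene end at C4 and the phenyl group on C3. Count the hydrogens as well: C4 keeps its two and C1 keeps its one, and no atom enters or leaves.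

This list of changing bonds is one list for both paths. The fork lies in the name of the product, and you can find it at a single place in the chain. The E-imine, `[CH2:4]=[C:3](/[N:8]=[CH:1]/CC)c1ccccc1`, has the ethyl group and C3 on opposite sides of N8-C1. The Z-imine, `[CH2:4]=[C:3](/[N:8]=[CH:1]\CC)c1ccccc1`, has them on the same side. C1 is a stereocentre in the ring as drawn, and it carries a double bond in both products, so it is a stereocentre in neither.

That leaves several questions open. Where along the way from ring to chain does each transition state stand? How high is each barrier, counted from the shared ring? Do the two ends of the breaking bond carry different charges on the two paths? And how does each product compare in energy with the ring?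

Take the position of the transition states, and with it the yardstick for bonds and charges. Bond orders are Wiberg bond orders in the IAO basis and charges are IAO charges, at B3LYP-D3(BJ)/def2-SVP. Looking at the two paths in turn, the transition state is central in both paths.

Now the heights of the two paths. Barriers are counted from the reactant at its lowest located minimum; unless something else is named they are given in electronic energy, in the gas phase, at ωB97M-V/def2-TZVP//B3LYP-D3(BJ)/def2-SVP. Setting the paths side by side, from the E-imine path to the Z-imine path the barrier in electronic energy above the reactant at its lowest located minimum at ωB97M-V/def2-TZVP//B3LYP-D3(BJ)/def2-SVP in the gas phase goes up by 5.9 kcal/mol, from 35.7 kcal/mol to 41.6 kcal/mol. On your question, the E-imine path is favoured over the Z-imine path, of the paths computed.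

Where do the two transition states differ? Look at the charges on C4 and C1, the two ends of the breaking bond. The two paths are about the same in the charge on C4 and the charge on C1, all at the transition state.

Turning to the far ends of the two paths, the reaction energy in electronic energy between the separate, relaxed molecules of the two sides at ωB97M-V/def2-TZVP//B3LYP-D3(BJ)/def2-SVP in the gas phase on the E-imine path, 0.3 kcal/mol, is lower than that on the Z-imine path, 2.6 kcal/mol.

Last, here is a second pair of barriers for you to set beside the one above: the barrier in electronic energy above the reactant at its lowest located minimum at B3LYP-D3(BJ)/def2-SVP in the gas phase on the Z-imine path, 38.4 kcal/mol, is higher than that on the E-imine path, 33.0 kcal/mol.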